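`CC(=O)O[C:6]1=[CH:3][C@H:5]2[CH2:7][CH2:1][C@@H:11]1[C:8](C#N)=[C:10]2C#N`

I start with what sits around the reacting atoms. C6 carries the ester oxygen and is bonded to the bridgehead C11. C8 carries a cyano group and also sits on C11. C10 carries the second cyano group and sits on the other bridgehead, C5. C3 carries a hydrogen and sits on C5 too. C7 and C1 are the two methylene carbons of the third bridge. I write the step down: `CC(=O)O[C:6]1=[CH:3][C@H:5]2[CH2:7][CH2:1][C@@H:11]1[C:8](C#N)=[C:10]2C#N>>CC(=O)O[c:6]1[cH:3][cH:5][c:10](C#N)[c:8](C#N)[cH:11]1.[CH2:7]=[CH2:1]`. The step drawn here, read from left to right, is a retro-Diels-Alder loss of an alkene from a bicyclooctadiene to an arene. Two bonds break, C5-C7 and C11-C1. I see C7 and C1 leave as ethylene. I see a six-membered ring stay behind, made of C3, C5, C10, C8, C11 and C6.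

The forecaster reasoned that the gain of the arene ring and the ethylene double bond would make a very large driving force. It expected an early transition state from that. The forecaster expected C11-C1 to stretch ahead of C5-C7. It reasoned that C6 and C8 would both stabilise C11. It reasoned, mistakenly, that C5 would get stabilisation from the C10 side alone, when in fact C5 is allylic on the C3 side too. The forecaster expected one stage with a single transition state and no intermediate. The forecaster judged that the barrier would be lower than for an ordinary cycloreversion, and that the substituents would lower it further. The forecaster guessed a figure for the barrier from these arguments.

I turn to the calculation now. I need its terms: energies are given in electronic energy at B3LYP-D3(BJ)/def2-SVP in the gas phase, unless something else is named, and a barrier is counted from the minimum at the reactant end of the path. I fix one more term: by bond order is meant the Wiberg bond order in the IAO basis, by charge the IAO charge. I watch C5-C7 and C11-C1 from the reactant end of the path. At 3% of the stretch of the path in which the bonds change the electronic energy at B3LYP-D3(BJ)/def2-SVP in the gas phase is 7.7 kcal/mol above the minimum at the reactant end of the path, with C5-C7 at 1.69 Å (bond order 0.89), C11-C1 at 1.69 Å (0.89).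

Where does the transition state lie? The transition state comes at 45% of the stretch of the path in which the bonds change. I read C5-C7 and C11-C1 at that point. At 45% of the stretch of the path in which the bonds change the electronic energy at B3LYP-D3(BJ)/def2-SVP in the gas phase is 30.9 kcal/mol above the minimum at the reactant end of the path, with C5-C7 at 2.11 Å (bond order 0.46), C11-C1 at 2.11 Å (0.46). The blind forecast that the transition state would be early does not hold: the two breaking bonds have made 52% of their change in bond order at the transition state, on average: by that measure (under 40% early, over 60% late) it is central; where it lies on the way, in per cent of the stretch, is another measure.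

Does one bond change sooner than the other? The blind forecast that C11-C1 would change before C5-C7 along the path does not hold: along the path C5-C7 and C11-C1 change together. C5-C7 and C11-C1 are about equally far along at the transition state.

How high is the climb? The climb comes out as a 37.1 kcal/mol barrier in electronic energy above the minimum at the reactant end of the path at ωB97M-V/def2-TZVP//B3LYP-D3(BJ)/def2-SVP in the gas phase. Beside it stands a 30.9 kcal/mol barrier in electronic energy above the minimum at the reactant end of the path at B3LYP-D3(BJ)/def2-SVP in the gas phase. The blind forecast of 32.0 kcal/mol for the barrier in electronic energy above the minimum at the reactant end of the path at B3LYP-D3(BJ)/def2-SVP in the gas phase lies 1.1 kcal/mol over the calculated value and counts as a hit.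

What shape has the whole path? The blind forecast that the path would run in one stage holds: the path runs in one stage.

At 45% of the stretch of the path in which the bonds change the path is not yet at its end: the energy there lies 31.3 kcal/mol above the minimum at the product end of the path. Next comes a reaction energy of -0.4 kcal/mol in electronic energy between the minima at the two ends of the path at B3LYP-D3(BJ)/def2-SVP in the gas phase. At this level and between these minima, the driving force is smaller than the forecaster expected. This step's reaction energy is better taken from ωB97M-V/def2-TZVP, which on the same geometries gives +3.6 kcal/mol. In electronic energy the step is therefore uphill, not downhill.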